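`C[S@:5]([CH2:4][CH:2]=[CH2:9])=[N:6]C(=O)c1ccccc1`

Look for the bonds that have to be made and broken, C9-N6 and C4-S5, in this reaction: `C[S@:5]([CH2:4][CH:2]=[CH2:9])=[N:6]C(=O)c1ccccc1>>C[S:5][N:6](C(=O)c1ccccc1)[CH2:9][CH:2]=[CH2:4]`. As drawn, from left to right, this step is a [2,3] rearrangement of an allyl sulfilimine to an N-allyl sulfenamide. Which is which? C9-N6 is the new bond on the product side, and C4-S5 is gone from it. What is the molecule on the left? Its centre is sulfur, S5, which carries a methyl group, the allyl chain through C4, and a double bond to N6; N6 in turn carries a benzoyl group. In that chain, C4 is the methylene bonded to sulfur, C2 is the middle carbon, and C9 is the terminal methylene, joined to C2 by the double bond. And the molecule on the right? You now find three groups on N6: the benzoyl group, S5 with its methyl group, and the allyl chain through C9. S5 has two single bonds, one to the methyl carbon and one to N6. Along the chain, C9-C2 drops to a single bond and C2-C4 rises to a double bond, with C4 as the terminal methylene. What about the bond between sulfur and nitrogen? You see it drawn double on the left and single on the right. Reaction energies are differences between the reactant and the product, each at its lowest located minimum; the two levels differ in how the energy is computed, not in the structures: the geometries are those of B3LYP-D3(BJ)/def2-SVP; the energies are electronic, in the gas phase. This step's reaction energy reads -21.8 kcal/mol at B3LYP-D3(BJ)/def2-SVP and -13.7 kcal/mol at B3LYP-D3(BJ)/def2-TZVP; that is a shift of +8.1 kcal/mol. Among the 70 steps counted for this class, the median shift is +8.7 kcal/mol, with eight of ten between +7.9 kcal/mol and +9.6 kcal/mol; among those counted, this step lies inside that span. With a further step of this class in hand, its reaction energy at B3LYP-D3(BJ)/def2-SVP plus 8.7 kcal/mol stands for the one at B3LYP-D3(BJ)/def2-TZVP, give or take 0.9 kcal/mol (how far that span reaches from its median); the margin tells how well the one level can stand in for the other in this class, not how accurate either is. Worked on this step, -21.8 kcal/mol plus 8.7 kcal/mol makes -13.1 kcal/mol, against -13.7 kcal/mol at B3LYP-D3(BJ)/def2-TZVP, 0.6 kcal/mol away, inside the margin; the rule aside, 8.1 kcal/mol separates the value at B3LYP-D3(BJ)/def2-SVP from the value at B3LYP-D3(BJ)/def2-TZVP.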